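`c1ccc([C:7]#[N+:2][S-:6])cc1.FC(F)(F)C[C:9]#[CH:1]>>FC(F)(F)C[c:9]1[c:7](-c2ccccc2)[n:2][s:6][cH:1]1`

`c1ccc([C:7]#[N+:2][S-:6])cc1.CCOC[C:9]#[CH:1]>>CCOC[c:9]1[c:7](-c2ccccc2)[n:2][s:6][cH:1]1`

One class holds both reactions shown: taken from left to right as drawn, either one is a 1,3-dipolar cycloaddition of a nitrile sulfide to an alkyne.

One swap separates the two drawings: a trifluoromethyl group in the trifluoromethyl member, an ethoxy group in the ethoxy member. Left-hand side of each: two molecules. One is the nitrile sulfide, with the phenyl ring on C7, C7 triply bonded to N2, N2 carrying the formal plus charge, and S6 on N2 carrying the formal minus charge. The other is a terminal alkyne, C9 triply bonded to C1, with a hydrogen on C1 and, on C9, a methylene that carries the varied group. Right-hand side of each: one molecule, with a five-membered ring of three carbons, a nitrogen and a sulfur.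

Bonds, the same in both members: C7-C9 forms and S6-C1 forms, and these two new bonds close the ring. No pair of atoms loses its connection outright. C7-N2 and C9-C1 are triple on the left-hand side and ring bonds on the right-hand side, and the formal charges on N2 and S6 are gone.

Where the swapped group sits: further off, neither on an atom whose bonds change nor next to one. On the left-hand side the methylene stands between it and C9, an alkyne carbon. On the right-hand side that methylene stands between it and C9, now a ring carbon next to C7.

A reaction energy is, for both members, the difference between the separate, relaxed molecules of the two sides, left-hand side subtracted from right-hand side; lower means more negative or less positive, and a lower member is named only where the two differ by more than 1.0 kcal/mol; the structures of reactants and products were optimised once, at B3LYP-D3(BJ)/def2-SVP, and both levels use them; gas phase and electronic energy are common to the four reaction energies.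

For the reaction energy at B3LYP-D3(BJ)/def2-SVP the calculation returns -80.6 kcal/mol for the trifluoromethyl member and -81.7 kcal/mol for the ethoxy member: the ethoxy member is lower in reaction energy by 1.1 kcal/mol.

At B3LYP-D3(BJ)/def2-TZVP the reaction energy of the trifluoromethyl member is -76.7 kcal/mol and that of the ethoxy member -77.8 kcal/mol: the ethoxy member is lower in reaction energy by 1.1 kcal/mol.

On paper, the ethoxy member's reaction forwards and the trifluoromethyl member's backwards add up to an exchange, whose energy is the ethoxy member's reaction energy less the trifluoromethyl member's.

From B3LYP-D3(BJ)/def2-SVP to B3LYP-D3(BJ)/def2-TZVP, +3.9 kcal/mol is the shift of the trifluoromethyl member's reaction energy and +3.9 kcal/mol that of the ethoxy member's: the difference stays at -1.1 kcal/mol, the same to the tenth.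

In this class, where 434 pairs of 325 reactions are counted, 0.3 kcal/mol is the median size of a difference's change, 2.8 kcal/mol that of a reaction energy's shift; in eight pairs out of ten the change is 0.8 kcal/mol or less; ranking is possible at B3LYP-D3(BJ)/def2-SVP for 229 pairs: at B3LYP-D3(BJ)/def2-TZVP the ranking comes out the same in 213, opposite in none, too close to call in 16; this pair is one of the pairs counted for the class.

In the case of one more pair from this class, no correction is applied: the difference at B3LYP-D3(BJ)/def2-SVP is taken over at B3LYP-D3(BJ)/def2-TZVP, and eight times out of ten that misses by 0.8 kcal/mol or less; the lower member stays the lower in 213 of 229 pairs that can be ranked; single reaction energies are shifted at least twice as much, 2.8 kcal/mol against 0.3 kcal/mol in the median; the accuracy of either level is not what these counts test.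

The rule holds exactly here: the difference is the same to the tenth at both settings; the ranking is the same both times: the ethoxy member lies lower at B3LYP-D3(BJ)/def2-SVP and at B3LYP-D3(BJ)/def2-TZVP.

How often such an estimate holds was counted on some computed cases of the class; for further cases it may hold less often.

The reaction energies are better taken from ωB97M-V/def2-TZVP, which on the same geometries gives -86.6 kcal/mol for the trifluoromethyl member and -87.2 kcal/mol for the ethoxy member.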